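`O=[N+]([O-])c1cccc([C:3]2=[CH:4][C@H:7]3O[C@@H:9]2[CH:6]=[CH:1]3)c1`

The bonds to account for are C7-C4 and C9-C3, in this reaction: `O=[N+]([O-])c1cccc([C:3]2=[CH:4][C@H:7]3O[C@@H:9]2[CH:6]=[CH:1]3)c1>>O=[N+]([O-])c1cccc([C:3]#[CH:4])c1.o1[cH:7][cH:1][cH:6][cH:9]1`. The step drawn here, read from left to right, is a retro-Diels-Alder loss of an alkyne from a 7-oxanorbornadiene to a furan.

What is the reactant? It is one bicyclic molecule. The atoms C3, C4, C7, C1, C6 and C9 make up a six-membered carbon ring, and a single oxygen atom bridges C7 and C9. The carbon ring holds two drawn double bonds, C3-C4 and C1-C6, which face each other across it.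

What stands on the product side? There are two separate molecules. One is the alkyne `[CH:4]#[C:3]c1cccc([N+](=O)[O-])c1`, an aryl-substituted terminal alkyne with C3 and C4 as its two triply bonded carbons. The other is the furan `[cH:6]1[cH:1][cH:7]o[cH:9]1`, a five-membered ring of the oxygen atom with C7, C1, C6 and C9.

Which bonds are gone, and which are new? C7-C4 breaks and C9-C3 breaks, and the molecule comes apart into its two fragments. No bond forms between atoms that are unbonded in the reactant. C7-C1 rises to a double bond, C6-C9 rises to a double bond, and C1-C6 drops to a single bond. C3-C4, drawn double in the reactant, is drawn triple in the alkyne.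

What sits at the reacting atoms? C3 carries a phenyl ring with a nitro group meta to the point of attachment, and C4 carries one hydrogen. C7 and C9 each carry one hydrogen and the bridging oxygen. Both are drawn as stereocentres in the reactant, and the furan has none.

Only the level of the energy changes: the geometries are those of B3LYP-D3(BJ)/def2-SVP; the energies are electronic, in the gas phase; reaction energies are differences between the separate, relaxed molecules of the two sides.

From B3LYP-D3(BJ)/def2-SVP to B3LYP-D3(BJ)/def2-TZVP this step's reaction energy goes from 13.2 kcal/mol to 8.5 kcal/mol: a shift of -4.7 kcal/mol.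

Over 242 counted steps of this class, shifts run from -6.1 kcal/mol to -3.8 kcal/mol in eight cases of ten, with a median of -4.5 kcal/mol; this step is among those counted and lies inside that span.

As to a further step of the class, the class's rule gives its reaction energy at B3LYP-D3(BJ)/def2-TZVP as the one at B3LYP-D3(BJ)/def2-SVP less 4.5 kcal/mol, give or take 1.6 kcal/mol, as far as that span reaches from the median; what the margin covers is the shift's spread among the counted steps, not the error of either level.

Worked on this step, 13.2 kcal/mol less 4.5 kcal/mol makes 8.7 kcal/mol; at B3LYP-D3(BJ)/def2-TZVP the calculation gives 8.5 kcal/mol, 0.2 kcal/mol away, inside the margin.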